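`CS[C:9]1=[CH:5][C@@H:4]2[O:7][C:3](=O)[C@@:8]1(Cl)[CH:2]=[CH:10]2`

The bonds to be broken, C8-C3 and C4-O7, and those to be made are read from the step as drawn, `CS[C:9]1=[CH:5][C@@H:4]2[O:7][C:3](=O)[C@@:8]1(Cl)[CH:2]=[CH:10]2>>O=[C:3]=[O:7].CS[c:9]1[c:8](Cl)[cH:2][cH:10][cH:4][cH:5]1`. As drawn, from left to right, this step is a retro-Diels-Alder loss of carbon dioxide from the bicyclic adduct of a 2-pyrone and an alkyne. The reactant is a bicycle with C4 and C8 as bridgeheads, joined by three bridges of two atoms each: O7 and C3, which form a lactone; C5 and C9, doubly bonded to each other; and C2 and C10, also doubly bonded to each other. C8 carries a chlorine atom and C4 a hydrogen atom, while C9 carries a methylsulfanyl group and C5 a hydrogen atom. C3 also bears a carbonyl oxygen atom. One product is carbon dioxide, in which C3 is bonded to O7 and to that carbonyl oxygen; O7-C3 rises to a double bond. The other product is a benzene ring of C9, C8, C2, C10, C4 and C5, with the chlorine atom on C8 and the methylsulfanyl group on the neighbouring C9. Each of C8-C2, C8-C9, C10-C4 and C4-C5 is single in the reactant and gains double-bond character in that ring. C2-C10 and C9-C5, double in the reactant, are ring bonds of the benzene on the product side. No atom pair unbonded in the reactant is bonded in the products. Both levels are run on one set of geometries, from B3LYP-D3(BJ)/def2-SVP; all energies are electronic energies in the gas phase; a reaction energy is the difference between the separate, relaxed molecules of the two sides. For this step the calculation gives a reaction energy of -49.8 kcal/mol at B3LYP-D3(BJ)/def2-SVP and of -45.9 kcal/mol at ωB97M-V/def2-TZVP: the reaction energy shifts by +3.9 kcal/mol. Over 367 counted steps of this class, the shift has its median at +3.6 kcal/mol; +3.0 kcal/mol to +4.4 kcal/mol holds eight of ten; this step is among those counted and lies inside that span. As to a further step of the class, add 3.6 kcal/mol to its reaction energy at B3LYP-D3(BJ)/def2-SVP to estimate the one at ωB97M-V/def2-TZVP, with a margin of 0.8 kcal/mol, that span's farthest reach from its median; it is the shift's spread that the margin measures: how near either level comes to the true value is another matter. This step by the rule: -49.8 kcal/mol plus 3.6 kcal/mol comes to -46.2 kcal/mol, against -45.9 kcal/mol at ωB97M-V/def2-TZVP; the two values lie 0.3 kcal/mol apart, inside the margin.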